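In `N[c:2]1[c:8](O)[cH:1][nH][c:4]1O>>N[C:2]1=[C:8](O)[CH:1]2N[C:4]12O`, C4-C1 forms, C4-C2 drops to a single bond, C8-C1 drops to a single bond, and C8-C2 rises to a double bond. A class here gathers steps in which the same bonds change; in this step a carbon-carbon bond forms, an aromatic carbon-carbon bond becomes a double bond, two aromatic carbon-carbon bonds become single bonds and two aromatic carbon-nitrogen bonds become single bonds; its fellow members are steps that start from one molecule, from two public data sets, recomputed here. The sorting looks at the changing bonds and at which of them share an atom, at nothing beyond in the molecule; the members hold up to 9 non-hydrogen atoms. The reactant is a single five-membered ring of four carbons and one nitrogen, and that nitrogen bears a hydrogen. Read from the nitrogen, the ring runs through C1, C8, C2 and C4 and returns to the nitrogen. C1 bears a hydrogen, C8 a hydroxy group, C2 an amino group and C4 a second hydroxy group. C1 and C4 are the two carbons joined to the nitrogen, and the new bond links these two atoms of the one ring. The product holds two rings that share the C4-C1 bond: a three-membered ring of C1, C4 and the nitrogen, and a four-membered ring of C1, C8, C2 and C4. C1 now bears its hydrogen, the nitrogen, C8 and C4 through single bonds; C4 bears its hydroxy group, the nitrogen, C2 and C1 through single bonds. The double bond between C8 and C2 carries the hydroxy group on C8 and the amino group on C2. B3LYP-D3(BJ)/def2-SVP, gas phase, for energies, geometries and harmonic frequencies alike; in this class one molecule passes through the saddle point, and both barriers count from the minimum at the reactant end of the path. Vibrations keep half a quantum each even at absolute zero: the zero-point energy; its change on the way to the saddle point goes into the barrier. This step has an electronic barrier of 86.8 kcal/mol; with zero-point energy it stands at 85.0 kcal/mol: a correction of -1.8 kcal/mol. Counted over 58 of the class's steps, the correction has a median of -2.4 kcal/mol; the middle four fifths reach from -2.9 kcal/mol to -1.6 kcal/mol; the step told here lies inside that range. On a further step of the class take 2.4 kcal/mol off the electronic barrier and keep a margin of 0.8 kcal/mol: that held in at least four of five counted steps. On this step the rule predicts 84.4 kcal/mol, the calculation finds 85.0 kcal/mol, 0.6 kcal/mol away, inside the margin.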